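The forecaster thought at once of a shift in which an allyl group migrates end to end across a vinyl ether. The reactant is `CC(=O)O/[CH:8]=[CH:9]/[O:4][CH2:1][CH:2]=[CH2:5]` and the product is `CC(=O)O[C@H:8]([CH2:5][CH:2]=[CH2:1])[CH:9]=[O:4]`. As drawn, O4-C1 breaks and C8-C5 forms. C9-O4 rises to a double bond, and C8-C9 drops to a single bond. In the allyl part C1-C2 rises to a double bond, and C2-C5 drops to a single bond. The reacting atoms form a ring of six atoms at the saddle point, in the boat shape.

What did the forecaster make of the acetoxy group on C8? The forecaster reasoned that an oxygen on C8 could help the centre where the new bond is made. It reasoned that this oxygen shares its lone pair with the ester carbonyl, so its effect on the barrier should be small. The unsubstituted allyl part was expected to give no help.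

How high a barrier would follow from that? The forecaster assumed a reference value for the chair of the parent ether. It reasoned that the boat should cost extra through eclipsing and poorer overlap between the termini. The barrier was therefore expected to lie above that reference value.

What look should the saddle point have? The forecaster pictured a roughly synchronous change, with the ether bond stretched and the new carbon-carbon contact still long. It reasoned that both bonds would be about midway, so the transition state should be central.

Now the geometry. The ether bond starts from an O4-C1 distance of 1.42 Å at the reactant end of the path, and the optimised saddle point has an O4-C1 distance of 2.00 Å at the transition state. The forecast of 1.95 Å for O4-C1 came out 0.05 Å too short, which counts as a hit.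

The other end of the ring is the carbon-carbon contact. There the structure shows a C8-C5 distance of 2.46 Å, on the way to a C8-C5 distance of 1.53 Å at the product end of the path. On this length, the blind forecast of 2.30 Å for C8-C5 at the transition state came out 0.16 Å too short.

How far have the two bonds come? A convention is needed: by bond order is meant the Wiberg bond order in the IAO basis, by charge the IAO charge, at B3LYP-D3(BJ)/def2-SVP. In these terms O4-C1 stands at 61% of its change in bond order at the transition state, while C8-C5 stands at 26% of its change in bond order. The change is thus less synchronous than the forecaster pictured, with the breaking bond ahead of the forming one. On average the two forming and breaking bonds stand at 43% of their change in bond order. As to the position on the path, the blind forecast that the transition state would be central holds: this is a central transition state.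

How high is the climb? A word on the energies: unless something else is named, an energy here is an enthalpy at ωB97X-D/def2-TZVP on geometries from B3LYP-D3(BJ)/def2-SVP in the gas phase, and a barrier is counted from the minimum at the reactant end of the path. The end of the path is reached with a reaction energy in enthalpy between the minima at the two ends of the path at ωB97X-D/def2-TZVP//B3LYP-D3(BJ)/def2-SVP in the gas phase that comes to -20.1 kcal/mol. The boat saddle point stands for a 31.8 kcal/mol barrier in enthalpy above the minimum at the reactant end of the path at ωB97X-D/def2-TZVP//B3LYP-D3(BJ)/def2-SVP in the gas phase. The blind forecast of 34.0 kcal/mol for the barrier in enthalpy above the minimum at the reactant end of the path at ωB97X-D/def2-TZVP//B3LYP-D3(BJ)/def2-SVP in the gas phase came out 2.2 kcal/mol too high.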